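`CC(=O)O/[CH:9]=[CH:2]/[CH:3]=[CH2:8].COC(=O)[CH:6]=[CH2:4]`

One group is exchanged and nothing else: the partner alkene carries a methoxycarbonyl group on C6 in one reaction, `[CH2:4]=[CH:6]C(=O)OC`, and a cyano group on C6 in the other, `C=CC#N`. Both partners meet the diene `[CH2:8]=[CH:3]/[CH:2]=[CH:9]/OC(C)=O`, whose acetyloxy group stands on C9.

Where does the exchanged group sit relative to the bonds that change? On a reacting atom. C9-C6 forms at the carbon that bears the group, and C8-C4 forms at the other alkene carbon. The six-membered ring of `COC(=O)[C@@H:6]1[CH2:4][CH2:8][CH:3]=[CH:2][C@H:9]1OC(C)=O` closes through these two bonds. Along the old chains, C3-C2 rises to a double bond, C2-C9 drops to a single bond, C8-C3 drops to a single bond and C4-C6 drops to a single bond.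

Several things are open. Does the exchange touch the barrier at all, and by how much? Does it reach C9-C6, the new bond on the carbon that bears the group, or C8-C4 as well? Does it move the point where the step ends?

The barrier has to be known to begin with, and its terms need fixing: barriers are counted from the separated molecules; unless something else is named they are given in electronic energy, in the gas phase, at ωB97M-V/def2-TZVP//B3LYP-D3(BJ)/def2-SVP. Each member's transition state is the exo one; the endo paths are not compared here. In the calculation, going from the methoxycarbonyl member to the cyano member raises the barrier in electronic energy above the separated molecules at ωB97M-V/def2-TZVP//B3LYP-D3(BJ)/def2-SVP in the gas phase by 5.3 kcal/mol, from 14.3 kcal/mol to 19.6 kcal/mol.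

What has to be known next is the shape of each transition state. C9-C6 is the bond to ask about, and its length means something only beside that of its partner bond. In the optimised structure, C9-C6 at the transition state of the methoxycarbonyl member, 2.49 Å, is longer than C8-C4, 2.08 Å. The same two distances are needed for the other group: C9-C6 at the transition state of the cyano member, 2.47 Å, is longer than C8-C4, 2.10 Å.

A distance is one measure of progress, and a bond order is another: the bond orders are of Wiberg's kind, in the IAO basis, at B3LYP-D3(BJ)/def2-SVP. Which of the two new bonds has come further with the methoxycarbonyl group on C6? Here C8-C4 is further along than C9-C6 at the transition state of the methoxycarbonyl member.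

What do the two transition states show when they are set side by side? Computed, the two members are about the same in the C8-C4 distance, the C9-C6 distance, the mean share of their change in bond order that the two forming bonds have made and the synchronicity, all at the transition state. And where on the path do they stand? For this question, the transition state is early in both members.

That leaves the far end of the step, the product side. How does the energy of the whole reaction compare? The reaction energy in electronic energy between the separate, relaxed molecules of the two sides at ωB97M-V/def2-TZVP//B3LYP-D3(BJ)/def2-SVP in the gas phase for the methoxycarbonyl member, -47.5 kcal/mol, and that for the cyano member, -47.5 kcal/mol, are about the same.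

One check remains: does the gap between the barriers appear with the method that produced the geometries as well? There, the barrier in electronic energy above the separated molecules at B3LYP-D3(BJ)/def2-SVP in the gas phase for the cyano member, 12.8 kcal/mol, is higher than that for the methoxycarbonyl member, 6.2 kcal/mol.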